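Here is the step as drawn: `C[CH:8](C)[CH:6]=[O:7].[H]/[N:5]=[CH:1]/C>>C[CH:1]1[O:7][CH2:6][C:8](C)(C)[NH:5]1`. Look first at what sits on the reacting atoms. C8 carries two methyl groups and the hydrogen H8, and right next to it stands the carbonyl carbon C6 with its oxygen O7. On the other partner, C1 carries one methyl group, and N5 carries its own hydrogen.

Which bonds have to change? C6-H8 forms, C8-N5 forms and C1-O7 forms, while C8-H8 breaks. So three bonds form and one breaks. C1-N5 drops to a single bond, and C6-O7 drops to a single bond as well. H8 has to travel from C8 to C6, and the two heteroatoms end up in the same ring. The drawn product is a ring of five atoms. The transition state has the reacting atoms in a ring of six.

You have a blind forecast to weigh here, made from the structures alone. What should one expect? The forecaster judged that the carbonyl oxygen was a weak nucleophile and that the imine carbon was a poor electrophile. It reasoned that C8 would have to give up H8 as a hydride while taking on a bond from N5. It concluded that the step should be costly in electronic energy, and it put a figure on the barrier.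

What about the sequence of events? The forecaster expected C1-O7 to advance before C8-N5. It reasoned that the oxygen lone pair reaching C1 was the only polar contact available, and that this contact would build charge on N5 for the attack on C8. It thought that the hydride departure and the bond to C8 would arrive afterward and would define the saddle point. The forecaster concluded that the transition state should be late and that the ring should be almost closed there. It inferred that the path would run in two stages, with C1-O7 largely formed before H8 moved.

Keep those ideas in your head, because you will meet each of them again. Now walk the path from the reactant end and take the numbers as they come. One convention comes ahead of them: what follows is electronic energy at B3LYP-D3(BJ)/def2-SVP in the gas phase wherever nothing else is named, with each barrier counted from the complex of the two partners. By bond order is meant the Wiberg bond order in the IAO basis, by charge the IAO charge.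

Where does the top of the climb lie? The transition state lies at 31% of the stretch of the path in which the bonds change. What should you look at in the molecule there? Look at H8 between its two carbons, and at the two contacts that will close the ring. At 31% of the stretch of the path in which the bonds change the electronic energy at B3LYP-D3(BJ)/def2-SVP in the gas phase is 59.7 kcal/mol above the complex of the two partners, with C6-H8 at 1.20 Å (bond order 0.66), C8-N5 at 2.30 Å (0.22), C1-O7 at 2.42 Å (0.15), C8-H8 at 1.72 Å (0.20). The ring is more open there than the forecaster expected.

Now compare the bonds at that saddle, pair by pair. At the transition state, C6-H8 is further along than C8-N5, and at the transition state, C8-H8 is further along than C1-O7. The blind forecast that the transition state would be late does not hold: judged by how far the bond changes have come, the transition state is central.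

How high is the climb, then? The calculation arrives at a barrier in electronic energy above the complex of the two partners at B3LYP-D3(BJ)/def2-SVP in the gas phase that comes to 59.7 kcal/mol. Beside it stands a barrier in electronic energy above the complex of the two partners at ωB97M-V/def2-TZVP//B3LYP-D3(BJ)/def2-SVP in the gas phase that comes to 62.2 kcal/mol. The blind forecast of 55.0 kcal/mol for the barrier in electronic energy above the complex of the two partners at B3LYP-D3(BJ)/def2-SVP in the gas phase was 4.7 kcal/mol too low.

Next, which bonds move with which? Start with the hydrogen, the atom that travels. Along the path C8-H8 and C6-H8 change together. How do the ring bonds stand against that transfer? Along the path C8-H8 changes before C8-N5, and along the path C6-H8 changes before C1-O7. So the blind forecast that C1-O7 would be largely formed before H8 moved does not hold. And the two ring bonds against each other? On this pair, the blind forecast that C1-O7 would change before C8-N5 along the path has the numbers leaning against it: they put C8-N5 ahead, though not by enough on every measure for a firm call. Turning to the shape of the whole path, the forecast that the path would run in two stages does not hold: along the path the bonds change in one stage.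

Now move past the saddle and pick out one more point. How do the two ring contacts stand there, and where is H8? At 97% of the stretch of the path in which the bonds change the electronic energy at B3LYP-D3(BJ)/def2-SVP in the gas phase is 9.7 kcal/mol above the complex of the two partners, with C6-H8 at 1.10 Å (bond order 0.94), C8-N5 at 1.57 Å (0.92), C1-O7 at 1.72 Å (0.78), C8-H8 at 2.18 Å (0.00). The point at 97% of that stretch is not the path's end: its energy stands 20.5 kcal/mol above the minimum at the product end of the path. The step has a reaction energy in electronic energy between the minima at the two ends of the path at B3LYP-D3(BJ)/def2-SVP in the gas phase that comes to -10.8 kcal/mol.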